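`[H]/N=[C:1](/C)[C@H:5](C)/[N:2]=[NH+:8]\[NH-:4]`

The ring in which the bonds change holds five reacting atoms at the saddle point, C1, C5, N2, N8 and N4, and the step is drawn like this: `[H]/N=[C:1](/C)[C@H:5](C)/[N:2]=[NH+:8]\[NH-:4]>>[H]/N=[C:1](/C)[NH:4][NH:8]/[N:2]=[CH:5]/C`.

Read the left side the way you read any substrate. C1 is an imine carbon that also carries a methyl group. C5 is joined to C1 and carries a methyl group, one hydrogen and N2. The chain runs on from C5 through N2 to N8 and ends at N4. N2 and N8 are doubly bonded, N8 bears the plus charge and N4 the minus charge.

On the right side both charges are gone and the skeleton is joined up differently: C1, N4, N8, N2 and C5 now stand in an open row. So the N4-C1 bond forms and the C1-C5 bond breaks. C5-N2 rises to a double bond and N8-N2 drops to a single bond. A carbon-carbon bond is cut and a carbon-nitrogen bond takes its place, all in the same step.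

Anyone planning around a skeleton change like this asks two things. How high is the barrier, and how much does that number depend on the level it is taken at? And what does the step release?

The saddle point and the minima on both sides were optimised at B3LYP-D3(BJ)/def2-SVP, and each further level here is a single point on those structures. The level is B3LYP-D3(BJ)/def2-SVP in the gas phase and the energies are given in electronic energy, unless something else is named; a barrier is counted from the minimum at the reactant end of the path. The calculation gives a 40.8 kcal/mol barrier in electronic energy above the minimum at the reactant end of the path at B3LYP-D3(BJ)/def2-SVP in the gas phase. The energy balance of the step comes out as a reaction energy of -17.1 kcal/mol in electronic energy between the minima at the two ends of the path at B3LYP-D3(BJ)/def2-SVP in the gas phase.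

Now the same structures go to a second level. The step shows a 41.3 kcal/mol barrier in electronic energy above the minimum at the reactant end of the path at B3LYP/def2-SVP//B3LYP-D3(BJ)/def2-SVP in the gas phase. Its energy balance stands at a reaction energy of -19.0 kcal/mol in electronic energy between the minima at the two ends of the path at B3LYP/def2-SVP//B3LYP-D3(BJ)/def2-SVP in the gas phase. In electronic energy in the gas phase, the change from B3LYP-D3(BJ)/def2-SVP to B3LYP/def2-SVP//B3LYP-D3(BJ)/def2-SVP moves the barrier, counted from the minimum at the reactant end of the path, by 0.5 kcal/mol, which counts as about the same.

The third level brings a different functional and a different basis set to those same structures. Here the step shows a 43.6 kcal/mol barrier in electronic energy above the minimum at the reactant end of the path at M06-2X/def2-TZVP//B3LYP-D3(BJ)/def2-SVP in the gas phase. Its energy balance stands at a reaction energy of -18.1 kcal/mol in electronic energy between the minima at the two ends of the path at M06-2X/def2-TZVP//B3LYP-D3(BJ)/def2-SVP in the gas phase. In electronic energy in the gas phase, the change from B3LYP-D3(BJ)/def2-SVP to M06-2X/def2-TZVP//B3LYP-D3(BJ)/def2-SVP raises the barrier, counted from the minimum at the reactant end of the path, by 2.8 kcal/mol.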